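`CC(C)(C)[C:2]1=[CH:4][C@:7]2(Cl)[C:6](=O)[O:8][C@H:10]1[CH:3]=[CH:9]2>>O=[C:6]=[O:8].CC(C)(C)[c:2]1[cH:10][cH:3][cH:9][c:7](Cl)[cH:4]1`

`O=[C:6]1[O:8][C@H:10]2[CH:3]=[CH:9][C@:7]1(Cl)[CH:4]=[C:2]2c1ccco1>>O=[C:6]=[O:8].Cl[c:7]1[cH:9][cH:3][cH:10][c:2](-c2ccco2)[cH:4]1`

As drawn, from left to right, either reaction is a retro-Diels-Alder loss of carbon dioxide from the bicyclic adduct of a 2-pyrone and an alkyne.

The tert-butyl member and the 2-furyl member differ at one atom: C2 carries a tert-butyl group in one and a 2-furyl group in the other, a five-membered ring with one oxygen, joined through the carbon beside that oxygen. The rest of the two starting molecules is identical. Each is a bicycle with bridgehead carbons C7 and C10, and three bridges of two atoms each link them. One bridge is the double bond C4-C2, with C4 on C7 and C2 on C10. Another is the double bond C9-C3, with C9 on C7 and C3 on C10. The third is a lactone link: the carbonyl carbon C6 sits on C7 and the ring oxygen O8 sits on C10. C7 also bears the chlorine, and C10 bears a hydrogen.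

That lactone bridge is what comes off. Two bonds break, C7-C6 and C10-O8, and no new bond forms between separate atoms. C6, O8 and the carbonyl oxygen leave as carbon dioxide, the product common to both reactions. The carbons C2, C4, C7, C9, C3 and C10 remain as a six-membered ring, drawn as a benzene ring in the second product. The changed group sits on C2, which is neither end of a breaking bond: C2 is bonded directly to C10, an end of C10-O8, and lies two bonds from C7, through C4. In the benzene product, the chlorine and the group on C2 stand on ring carbons with C4 between them.

No structure is optimised anew in the solvent model: the geometries are the gas-phase ones; which barrier is the lower is said only for gaps over 1.0 kcal/mol; the barriers are given in electronic energy, all of them at B3LYP-D3(BJ)/def2-SVP; a barrier means, for both members, the height above the reactant at its lowest located minimum. The barriers in the gas phase are 14.6 kcal/mol for the tert-butyl member and 15.3 kcal/mol for the 2-furyl member: the two lie 0.7 kcal/mol apart, too close to call. The tert-butyl member's barrier stands at 13.9 kcal/mol and the 2-furyl member's at 15.4 kcal/mol in a conductor-like polarizable continuum model of acetonitrile, a gap of 1.5 kcal/mol with the tert-butyl member as the lower. With the change of medium the tert-butyl member's barrier moves by -0.7 kcal/mol and the 2-furyl member's by +0.1 kcal/mol; with its sign, as the 2-furyl member's barrier less the tert-butyl member's, the gap reads +0.7 kcal/mol and then +1.5 kcal/mol: a move of 0.8 kcal/mol. Across 329 counted pairs of 247 reactions in this class, a barrier's move has a median size of 1.0 kcal/mol, a gap's move one of 0.4 kcal/mol, and eight of ten gaps move by no more than 0.7 kcal/mol; of the 129 pairs with a called gap in the gas phase the order is the same in the conductor-like model of acetonitrile for 109, the other way round for none and too close to call for 20; this pair is among those counted. Should a further pair of this class come up, what the gap is in the gas phase serves as the estimate in the conductor-like model of acetonitrile, and eight of ten stay within 0.7 kcal/mol of that; a single barrier is another matter: its median move, 1.0 kcal/mol, is at least twice the gap's, 0.4 kcal/mol; how true the continuum model is lies outside these numbers. This pair's gap moves by 0.8 kcal/mol, beyond the allowance of 0.7 kcal/mol; and an order that cannot be called in the gas phase is called in the conductor-like model of acetonitrile: the lower barrier is the tert-butyl member's.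

How often such an estimate holds was counted on some computed cases of the class; for further cases it may hold less often.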